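`COC(=O)[C:1](S(C)(=O)=O)=[N+:8]=[N-:9].c1cc([C:5]#[CH:3])ccn1`

A student asks: the bonds C1-C5 and N9-C3 have to be made in `COC(=O)[C:1](S(C)(=O)=O)=[N+:8]=[N-:9].c1cc([C:5]#[CH:3])ccn1>>COC(=O)[C@@:1]1(S(C)(=O)=O)[N:8]=[N:9][CH:3]=[C:5]1c1ccncc1`, but what else changes, and does anything have to be broken?

The step drawn here, read from left to right, is a 1,3-dipolar cycloaddition of a diazo compound to an alkyne.

Take the two molecules in turn. The diazo compound is `COC(=O)[C:1](=[N+:8]=[N-:9])S(C)(=O)=O`. Its carbon C1 has no hydrogen and carries three things: a methyl ester group, a methylsulfonyl group and the nitrogen N8, joined to it by a double bond. N8 bears the formal positive charge and is doubly bonded to the terminal nitrogen N9, which bears the formal negative charge. The alkyne is `[CH:3]#[C:5]c1ccncc1`. Its internal carbon C5 is bonded to a pyridine ring, at the ring position opposite the ring nitrogen, and its terminal carbon C3 carries one hydrogen. C5 and C3 are joined by a triple bond.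

Now the pairing. The ends of the diazo unit are C1 and N9, and the ends of the alkyne are C5 and C3. C1-C5 forms, joining the diazo carbon to the alkyne carbon that holds the pyridine ring. N9-C3 forms, joining the terminal nitrogen to the alkyne carbon that holds the hydrogen. No bond is drawn as broken, and every atom of both molecules stays in the product. What changes besides is bond order: C1-N8 drops to a single bond, and C5-C3 drops to a double bond. N8-N9 is drawn as a double bond on both sides of the arrow.

The new ring of the product runs through C1, N8, N9, C3 and C5. C1 now bears four different groups, the ester, the methylsulfonyl group, N8 and C5, and is drawn with a defined configuration. The product carries no formal charges.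

B3LYP-D3(BJ)/def2-SVP for energies, geometries and harmonic frequencies alike, ideal gases at 298.15 K and 1 atm each; in this class two molecules meet at the saddle point, and barriers count from the separated molecules. The Gibbs free energy of activation is the electronic barrier plus the changes in zero-point energy and thermal enthalpy, plus the entropy term, which is minus the temperature times the change in entropy. This reaction's barrier: 13.2 kcal/mol in electronic energy, 26.4 kcal/mol in free energy; the correction is +13.2 kcal/mol. The entropy term alone comes to +13.1 kcal/mol: at the saddle point two molecules move as one unit, and free motion has turned into vibration. Over 227 counted reactions of the class: a median of +12.8 kcal/mol, +11.6 kcal/mol to +14.4 kcal/mol for four in five; here it lies inside that range. A margin of 1.6 kcal/mol around the electronic barrier plus 12.8 kcal/mol took in at least four in five of these reactions: keep it for a further reaction. 13.2 kcal/mol plus 12.8 kcal/mol makes 26.0 kcal/mol; computed: 26.4 kcal/mol; the gap, 0.4 kcal/mol, lies inside the margin. This step's electronic barrier is better taken from ωB97M-V/def2-TZVP, which on the same geometries gives 21.3 kcal/mol.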